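`c1ccc([CH:2]=[N+:5]=[N-:3])cc1.COC(=O)[C:9]#[C:8]C(F)(F)F`

What has to happen to C2-C9 and N3-C8, the bonds to be made, and to C2-N5 and C9-C8, the bonds to lose order, in this reaction: `c1ccc([CH:2]=[N+:5]=[N-:3])cc1.COC(=O)[C:9]#[C:8]C(F)(F)F>>COC(=O)[C:9]1=[C:8](C(F)(F)F)[N:3]=[N:5][C@@H:2]1c1ccccc1`?

The step drawn here, read from left to right, is a 1,3-dipolar cycloaddition of a diazo compound to an alkyne.

Start on the left-hand side, where you meet two molecules. One of them is `[N-:3]=[N+:5]=[CH:2]c1ccccc1`. Its carbon C2 carries a hydrogen and a phenyl ring, and a double bond joins C2 to N5. As drawn, N5 bears the positive charge, and N3, at the end of the chain, bears the negative charge. The other molecule is `COC(=O)[C:9]#[C:8]C(F)(F)F`, an alkyne with a triple bond between C9 and C8. What sits on those two carbons? C9 carries the methyl ester group, and C8 carries the trifluoromethyl group.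

Now pair the ends the way the labels do. Which atom does C2 meet? It meets C9, the carbon with the ester group, and C2-C9 is a new bond. N3 meets C8, the carbon with the trifluoromethyl group, and N3-C8 is a new bond. And the bonds that stay in place? C2-N5 drops to a single bond, and C9-C8, triple on the left, is a double bond on the right.

Where does that leave you? You arrive at `COC(=O)[C:9]1=[C:8](C(F)(F)F)[N:3]=[N:5][C@@H:2]1c1ccccc1`, with a new ring of five atoms: C2, C9, C8, N3 and N5. C2 now bears its hydrogen, its phenyl ring, N5 and C9, and it is drawn with one definite configuration. C9 keeps its ester group and now bears C2, C8 keeps its trifluoromethyl group and now bears N3, and N3 and N5 carry no formal charge.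

Barriers from the complex of the two partners, in electronic energy, in the gas phase, on geometries optimised at B3LYP-D3(BJ)/def2-SVP. The two molecules first bind to a complex that lies 9.9 kcal/mol below them at B3LYP-D3(BJ)/def2-SVP; from the separated molecules the saddle point stands at 1.9 kcal/mol: the barriers here count from the complex, where the climb starts. The depth of the complex is no sharp number here: in a double-zeta basis close partners borrow each other's basis functions, and that lowers both the complex and the transition state by a few kcal/mol against the separated molecules. 11.8 kcal/mol at B3LYP-D3(BJ)/def2-SVP, 12.2 kcal/mol at B3LYP-D3(BJ)/def2-TZVP: this step's barrier moves by +0.4 kcal/mol between the two. The 248 steps of its class computed alike show +0.8 kcal/mol in the median for that change, eight of ten between -0.1 kcal/mol and +1.7 kcal/mol: this step lies inside that span. In eight of ten or more of these steps the class's median, added to the barrier at B3LYP-D3(BJ)/def2-SVP, gave the barrier at B3LYP-D3(BJ)/def2-TZVP to within 0.9 kcal/mol: on a next step of the class computed alike allow for that much. For this step the sum is 12.6 kcal/mol and the barrier at B3LYP-D3(BJ)/def2-TZVP 12.2 kcal/mol: 0.4 kcal/mol apart, within the allowance; with nothing added the two barriers lie 0.4 kcal/mol apart; this step is itself among the 248 steps counted.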